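`C[C@H:6]([C:5](C(F)(F)F)=[O:3])[Si:7](C)(C)C`

A: C6 carries a methyl group, a hydrogen and the trimethylsilyl group, and its neighbour C5 carries the trifluoromethyl group and the carbonyl oxygen O3: `C[C@H:6]([C:5](C(F)(F)F)=[O:3])[Si:7](C)(C)C>>C/[CH:6]=[C:5](\C(F)(F)F)[O:3][Si:7](C)(C)C`.

B: What does the drawing ask of those atoms?

A: The step drawn here, read from left to right, is a 1,3-shift of a silyl group from carbon to oxygen. Si7-O3 forms and Si7-C6 breaks, C6-C5 rises to a double bond, and C5-O3 drops to a single bond.

B: What would one expect from the structures alone?

A: The forecaster pictured a concerted shift with silicon passing through a hypervalent arrangement. It reasoned that the trifluoromethyl group should make the oxygen a weaker donor toward silicon and slow the forming bond. It reasoned that the same group should stabilise the negative charge developing on the carbon-oxygen fragment. The forecaster expected a barrier typical of thermal silyl migrations.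

B: And the overall energy change?

A: The forecaster argued that a much stronger silicon-oxygen bond should outweigh the exchange of a carbon-oxygen double bond for a carbon-carbon one. It expected the product to lie below the ketone.

B: So how high is the saddle point?

A: Energies are given in electronic energy at ωB97M-V/def2-TZVP//B3LYP-D3(BJ)/def2-SVP in the gas phase, unless something else is named, and a barrier is counted from the reactant at its lowest located minimum. The calculation finds a 31.6 kcal/mol barrier in electronic energy above the reactant at its lowest located minimum at ωB97M-V/def2-TZVP//B3LYP-D3(BJ)/def2-SVP in the gas phase. The blind forecast of 30.0 kcal/mol for the barrier in electronic energy above the reactant at its lowest located minimum at ωB97M-V/def2-TZVP//B3LYP-D3(BJ)/def2-SVP in the gas phase came out 1.6 kcal/mol too low, which counts as a hit.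

B: That is the bare electronic energy. What stands beside it?

A: Adding the zero-point term brings a 30.4 kcal/mol barrier in electronic energy with zero-point energy above the reactant at its lowest located minimum at ωB97M-V/def2-TZVP//B3LYP-D3(BJ)/def2-SVP in the gas phase. Enthalpy comes to a 30.1 kcal/mol barrier in enthalpy above the reactant at its lowest located minimum at ωB97M-V/def2-TZVP//B3LYP-D3(BJ)/def2-SVP in the gas phase. The next step of the ladder shows a 30.9 kcal/mol barrier in free energy (harmonic, 1 atm) above the reactant at its lowest located minimum at ωB97M-V/def2-TZVP//B3LYP-D3(BJ)/def2-SVP in the gas phase.

B: How are the soft vibrations handled?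

A: The treatment after Grimme places each vibration's entropy between that of a harmonic oscillator and that of a free rotor, the softer the vibration the closer to the rotor, while zero-point energy and enthalpy stay harmonic. With it the saddle point carries a 30.7 kcal/mol barrier in free energy (low modes after Grimme, 1 atm) above the reactant at its lowest located minimum at ωB97M-V/def2-TZVP//B3LYP-D3(BJ)/def2-SVP in the gas phase.

B: And the standard state?

A: Under the other standard state come a 30.9 kcal/mol barrier in free energy (harmonic, 1 M) above the reactant at its lowest located minimum at ωB97M-V/def2-TZVP//B3LYP-D3(BJ)/def2-SVP in the gas phase and a 30.7 kcal/mol barrier in free energy (low modes after Grimme, 1 M) above the reactant at its lowest located minimum at ωB97M-V/def2-TZVP//B3LYP-D3(BJ)/def2-SVP in the gas phase.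

B: Where else can the count start?

A: The path has a starting point of its own, and from there comes a 30.0 kcal/mol barrier in electronic energy above the minimum at the reactant end of the path at ωB97M-V/def2-TZVP//B3LYP-D3(BJ)/def2-SVP in the gas phase.

B: Where does the step lead?

A: The step carries a reaction energy in electronic energy between the minima at the two ends of the path at ωB97M-V/def2-TZVP//B3LYP-D3(BJ)/def2-SVP in the gas phase that comes to -14.8 kcal/mol. Its companion figure is a reaction energy in electronic energy between the minima at the two ends of the path at B3LYP-D3(BJ)/def2-SVP in the gas phase that comes to -12.9 kcal/mol. Beside these stands a reaction energy in electronic energy between the separate, relaxed molecules of the two sides at ωB97M-V/def2-TZVP//B3LYP-D3(BJ)/def2-SVP in the gas phase that comes to -12.8 kcal/mol. The blind forecast of -20.0 kcal/mol for the reaction energy in electronic energy between the separate, relaxed molecules of the two sides at ωB97M-V/def2-TZVP//B3LYP-D3(BJ)/def2-SVP in the gas phase came out 7.2 kcal/mol too low.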